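`CC(=O)[CH:6]=[N+:2]=[N-:1].C[C:5](C1CC1)=[S:9]`

An acetyl group and one hydrogen sit on the diazo carbon C6 of `CC(=O)[CH:6]=[N+:2]=[N-:1]`, while a methyl group and a cyclopropyl group sit on the thiocarbonyl carbon C5 of `C[C:5](C1CC1)=[S:9]`. The step as drawn is `CC(=O)[CH:6]=[N+:2]=[N-:1].C[C:5](C1CC1)=[S:9]>>CC(=O)[C@H:6]1[N:2]=[N:1][C@@:5](C)(C2CC2)[S:9]1`. The step drawn here, read from left to right, is a 1,3-dipolar cycloaddition of a diazo compound to a thiocarbonyl group. In the diazo compound, C6 is doubly bonded to N2, which carries a formal positive charge, and N2 is doubly bonded to the terminal N1, which carries a formal negative charge. C5 and S9 share a double bond, and neither atom carries a formal charge. Two bonds form: C6-S9 joins the diazo carbon to the sulfur, and N1-C5 joins the terminal nitrogen to the thiocarbonyl carbon. C6-N2 drops to a single bond, and S9-C5 drops to a single bond. The product `CC(=O)[C@H:6]1[N:2]=[N:1][C@@:5](C)(C2CC2)[S:9]1` holds a five-membered ring of S9, C6, N2, N1 and C5, and it carries no formal charges. C6 and C5 are both stereocentres in the product, each with its configuration drawn. No structure was relaxed in a solvent model: each such model acts on the gas-phase geometries as they are; every barrier here is an electronic energy at B3LYP-D3(BJ)/def2-SVP; each barrier stands above the separated molecules. This step's barrier is 9.7 kcal/mol in a conductor-like polarizable continuum model of acetonitrile and 9.2 kcal/mol in the SMD (solvation model based on density) continuum model of acetonitrile; the shift with the change of model is -0.5 kcal/mol. With 48 steps of this class counted, this change of model moves the barrier by -0.6 kcal/mol in the median; -0.9 kcal/mol to -0.1 kcal/mol covers eight of ten steps; this step is one of the counted; it lies within that span. As for a further step of this class, the barrier in the SMD model of acetonitrile is estimated as the one in the conductor-like model of acetonitrile less 0.6 kcal/mol, in most cases within 0.5 kcal/mol, the span's greatest distance from the median; the margin is as wide as the shift scatters in the class and says nothing of a model's accuracy; the margin of this class is larger than half of its median shift (0.5 kcal/mol against 0.6 kcal/mol): in eight of ten counted steps the barrier shifts the same way, by -0.9 kcal/mol at one end and -0.1 kcal/mol at the other. On the present step 9.7 kcal/mol less 0.6 kcal/mol comes out at 9.1 kcal/mol; in the SMD model of acetonitrile the calculation finds 9.2 kcal/mol, so that 0.1 kcal/mol lies between the two, inside the margin; without the 0.6 kcal/mol of the rule the gap is 0.5 kcal/mol.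

How often such an estimate holds was counted on some computed cases of the class; for further cases it may hold less often.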